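In `c1([c:1]([cH:11]ccc1)-[c:4]1[c:9]([c:7]2[cH:10]cc(O)cc2o1)-[c:5]1[c:2]([OH:3])cc(O)c[cH:6]1)Br`, compound P, the walk begins at the bromine atom of a benzene ring. The carbon holding that bromine is bonded to C1, and C1 is bonded to C4 of a benzofuran. Inside the furan ring, C4 is bonded to the ring oxygen on one side and to C9 on the other, while the benzene half of the benzofuran carries a hydroxy group. C9 is then bonded to C5 of a benzene ring with hydroxy groups. In `c1(OC)cc[c:19](-[c:18]2[n:12](-[c:14]3[c:16]([OH:13])c(OC)c(OC)c(OC)[cH:15]3)[n:20]nn2)cc1`, compound Q, the walk begins at the methoxy group of a benzene ring and crosses that ring to C19, the carbon opposite. C19 is bonded to C18 of a tetrazole ring, and C18 is bonded to N12 within it. N12 in turn is bonded to C14 of a benzene ring that carries a run of adjacent methoxy groups and a hydroxy group. Each shows the passage of two linked aromatic rings through a common plane. Both drawings place a heteroaromatic ring on one side of the axis and a benzene ring on the other. The difference lies in the first atom of the axis: C9 is a carbon, whereas N12 is a nitrogen of the tetrazole ring. The source of the coordinates and energies is OrbMol v2, which is a neural network potential. Compound P comes first. Of the four atoms beside the axis of compound P, C7 belongs to a fused ring, C4 bears an aryl ring, C6 bears a hydrogen and C2 bears a hydroxy group. Which pairs meet as the rings go through? Going through the plane brings C4 of compound P past C6 and C7 past C2. How far does the ring pair turn along the path? The twist of one ring against the other of compound P is about 50° in the form it leaves, 1° in the transition structure and about 55° in the form it reaches. At the saddle point the torsion C4-C9-C5-C2 of compound P comes to 180°. The contacts on the edges can now be read in turn. Where C4 of compound P passes C6, the nearest approach is C1···H6 at 2.19 Å. At the transition state, where C7 of compound P meets C2, H10···O3 is down to 2.04 Å. C9-C5 of compound P reads 1.49 Å in the transition state, against 1.47 Å in the form it leaves and 1.47 Å in the form it reaches. Does the bromine-bearing ring stay still? A turn about C4-C1 of compound P comes with the motion. The potential was built to copy ωB97M-V/def2-TZVPD. Compound Q presents a different set of neighbours. Of the four atoms beside the axis of compound Q, C16 bears a hydroxy group, C15 bears a hydrogen, C18 bears an aryl ring and N20 is bare. In the flat form of compound Q C18 lines up with C15, and N20 with C16. What happens to the ring planes? The angle between the two ring planes of compound Q reads 1° at the saddle point, against about 45° in the form it leaves and about 45° in the form it reaches. On the edge where C18 of compound Q faces C15, the closest contact at the saddle point is C19···H15 at 2.28 Å. Do the outer groups stay still here? A turn about C19-C18 of compound Q comes with the motion, and a turn about C16-O13 of compound Q comes with the motion. The energies of the passage come last. Energies are gas-phase electronic energy, measured from the starting minimum. The path through the plane requires a 10.2 kcal/mol barrier for compound P, set against a climb of 3.6 kcal/mol to the saddle point for compound Q. Each barrier comes from one starting conformer only. The end minus the start of compound P comes to 0.3 kcal/mol, and the two count as level. The end of compound Q lies at 0.1 kcal/mol against the start, which counts as level. One saddle point was found for each molecule, and more may exist. The comparison runs from the tetrazole to the benzofuran. From compound Q to compound P the barrier goes up by 6.6 kcal/mol. The drawings part in the axis atom, in the neighbours and in the outer groups. These are different molecules, so a gap in barrier need not come from the axis alone.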